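The forecaster saw the two drawn structures, `C/C(=C/N)C(O)C=O` and `C/C(=C\O)C(N)C=O`, the list of bonds that change, and the level and medium of the calculation. It saw no energy, no length and no bond order.

What do the structures say by themselves? With labels the step is `C/[C:4](=[CH:8]/N)[CH:3](O)[CH:5]=O>>C/[C:4]([CH:8](N)[CH:5]=O)=[CH:3]\O`. The formyl carbon C5 is bonded to C3 in the reactant and to C8 in the product. C3-C5 breaks and C5-C8 forms. C3 carries the hydroxyl group, C8 the amino group, and C4 with its methyl group lies between them. C4-C8 drops to a single bond and C3-C4 rises to a double bond. The reacting atoms C3, C4, C8 and C5 form a ring of four atoms at the transition state.

How high should the climb be? The forecaster mistakenly reasoned that the amino group would make C8 ready to attack the formyl carbon, though the nucleophilic carbon of this enamine is C4. It thought that the hydroxyl group could support C3 as its bond to C5 lengthens. The forecaster argued that the carbonyl group would steady the migrating carbon while it is only loosely bound. On the other side, the forecaster expected poor orbital matching for a direct shift of a carbon across three atoms. The barrier should therefore lie below that of an unassisted alkyl shift, yet it was still expected to be high.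

Where should the transition state lie? The forecaster judged that the two ends of the step would be close in energy, and it pictured C5 bridging C3 and C8 in a symmetric-looking way. A central transition state was therefore expected. Both partial bonds should be long, and the forecaster expected the breaking bond to be slightly the shorter of the two.

Now the geometry of the saddle point. The breaking bond starts with C3-C5 measuring 1.52 Å at the reactant end of the path, and the optimised saddle point has C3-C5 measuring 2.06 Å at the transition state. On this distance, the forecast of 2.20 Å for C3-C5 came out 0.14 Å too long, which counts as a hit.

The forming bond comes next. The same structure shows C5-C8 measuring 2.05 Å, and the bond ends with C5-C8 measuring 1.52 Å at the product end of the path. The blind forecast of 2.25 Å for C5-C8 at the transition state came out 0.20 Å too long.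

How far have the two bonds changed at that point? A word on terms: by bond order is meant the Wiberg bond order in the IAO basis, by charge the IAO charge, at B3LYP-D3(BJ)/def2-SVP. The saddle point carries a bond order of 0.41 for C3-C5 at the transition state and a bond order of 0.42 for C5-C8. Along the three-carbon unit it has a bond order of 1.23 for C3-C4 and a bond order of 1.20 for C4-C8. In terms of progress, C3-C5 has covered 58% of the way to its product bond order, while C5-C8 has covered 43% of the way to its product bond order. Further, on average the two forming and breaking bonds stand at 50% of their change in bond order. As to the place of the saddle point on the path, the blind forecast that the transition state would be central holds: the transition state is central.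

What moves in the imaginary mode? The saddle point has a single imaginary frequency of 856i cm-1. In that mode C5-C8 makes up 53% of the stretching of the two forming and breaking bonds in the imaginary mode, and C3-C5 makes up 47% of the stretching of the two forming and breaking bonds in the imaginary mode. Besides, the path runs in one stage.

What remains is the energy. For everything that comes now, energies are given in electronic energy at ωB97M-V/def2-TZVP//B3LYP-D3(BJ)/def2-SVP in the gas phase, unless something else is named, and a barrier is counted from the minimum at the reactant end of the path. The two ends are separated by a 2.9 kcal/mol reaction energy in electronic energy between the minima at the two ends of the path at ωB97M-V/def2-TZVP//B3LYP-D3(BJ)/def2-SVP in the gas phase.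

How high is the barrier? On the geometry's own functional the calculation gives a 62.6 kcal/mol barrier in electronic energy above the minimum at the reactant end of the path at B3LYP-D3(BJ)/def2-SVP in the gas phase. A second functional yields a 63.1 kcal/mol barrier in electronic energy above the minimum at the reactant end of the path at M06-2X/def2-TZVP//B3LYP-D3(BJ)/def2-SVP in the gas phase. The third result is a 64.8 kcal/mol barrier in electronic energy above the minimum at the reactant end of the path at ωB97M-V/def2-TZVP//B3LYP-D3(BJ)/def2-SVP in the gas phase. Against that number, the blind forecast of 38.0 kcal/mol for the barrier in electronic energy above the minimum at the reactant end of the path at ωB97M-V/def2-TZVP//B3LYP-D3(BJ)/def2-SVP in the gas phase came out 26.8 kcal/mol too low.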